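Start with the groups on and next to the reacting atoms, as drawn in `N#CC[C:5]1=[CH:1][C:2](=O)[C@H:9]1C#N>>N#CC/[C:5]([CH:1]=[C:2]=O)=[CH:9]\C#N`: C9 bears a cyano group and one hydrogen, C5 a cyanomethyl group, C1 one hydrogen, and C2 a carbonyl oxygen. As drawn, from left to right, this step is an electrocyclic ring opening of a cyclobutenone to a vinylketene. What does the reactant look like? It is a four-membered ring of C5, C1, C2 and C9, with a double bond between C5 and C1, the ketone at C2, and a stereocentre at C9. Which bond breaks? C2-C9 breaks, the single bond that joins the carbonyl carbon to the carbon with the cyano group, and the ring opens. What happens to the bonds beside it? C1-C5 drops to a single bond, C2-C1 rises to a double bond, and C5-C9 rises to a double bond. What is new in the product, `N#C/[CH:9]=[C:5](/[CH:1]=[C:2]=O)CC#N`? C2 now bears two double bonds, one to C1 and one to oxygen, and C9 is now an alkene carbon with its hydrogen and cyano group. Geometries from B3LYP-D3(BJ)/def2-SVP; on them electronic energies in the gas phase, barriers from the minimum at the reactant end of the path. 20.0 kcal/mol at M06-2X/def2-TZVP, 20.9 kcal/mol at ωB97M-V/def2-TZVP: this step's barrier moves by +0.9 kcal/mol between the two. Of its class 96 steps are computed alike: for them that move has a median of +0.9 kcal/mol, and eight of ten lie between +0.6 kcal/mol and +1.5 kcal/mol: this step lies inside that span. What carries over to a next step computed alike is the barrier at M06-2X/def2-TZVP plus the class's median, with an allowance of 0.6 kcal/mol, as an estimate of the barrier at ωB97M-V/def2-TZVP: the sum lay that near in eight of ten or more of the steps counted. Two distances for this step: 0.9 kcal/mol between its barriers at M06-2X/def2-TZVP and at ωB97M-V/def2-TZVP as they stand, 0.0 kcal/mol once the median is added (20.9 kcal/mol): the latter is within the allowance. This step is one of the 96 steps counted.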